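Two bonds have to be made in `CN(C)C(=O)[CH:3]=[N+:2]=[N-:4].COC(OC)[C:6]#[CH:5]>>COC(OC)[C:6]1=[CH:5][N:4]=[N:2][C@@H:3]1C(=O)N(C)C`: C3-C6 and N4-C5. No bond is drawn as broken outright. C3-N2, drawn double on the left, drops to a single bond, and C6-C5, drawn triple on the left, is drawn double on the right.

The step drawn here, read from left to right, is a 1,3-dipolar cycloaddition of a diazo compound to an alkyne.

On the left, C3 carries one hydrogen and the dimethylamide group and is joined to N2, which bears the formal positive charge; N4, at the end of the chain, bears the formal negative charge. In the other molecule C5 is the end of the triple bond and carries one hydrogen, while C6 carries the carbon with the two methoxy groups. C3 binds C6 and N4 binds C5, so a ring of five atoms closes: C3, N2, N4, C5 and C6. As drawn on the right, that ring carries two double bonds, C6-C5 and N2-N4, and C3 keeps its hydrogen and its dimethylamide group. The methoxy groups and the dimethylamide group take no part in the bonds drawn as changing.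

To follow the path, the energies need a footing: here the level is B3LYP-D3(BJ)/def2-SVP in the gas phase, energies are told in electronic energy and a barrier is measured from the complex of the two partners, save where something else is named. For the bonds, the bond orders are of Wiberg's kind, in the IAO basis. The path has a single stage.

Where do C3 and C6, and N4 and C5, stand near the start of the stretch in which the bonds change? 3% into the stretch of the path in which the bonds change, the electronic energy at B3LYP-D3(BJ)/def2-SVP in the gas phase stands at 10.5 kcal/mol above the complex of the two partners; C3-C6 is 2.56 Å long (bond order 0.07), N4-C5 is 2.59 Å long (0.06).

At the transition state the reacting atoms form a ring of five atoms, and the carbonyl group on C3 is s-trans. Where along the stretch does that transition state lie? The transition state is reached at 33% of the stretch of the path in which the bonds change.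

How high does it stand? The climb to it comes out as a barrier of 17.8 kcal/mol at B3LYP-D3(BJ)/def2-SVP in the gas phase, in electronic energy, above the complex of the two partners. Beside it stands a barrier of 20.3 kcal/mol at ωB97M-V/def2-TZVP//B3LYP-D3(BJ)/def2-SVP in the gas phase, in electronic energy, above the complex of the two partners.

How far have C3-C6 and N4-C5 come in bond order at that point? The two forming bonds have made 28% of their change in bond order at the transition state, on average: by that measure (under 40% early, over 60% late) it is early; where it lies on the way, in per cent of the stretch, is another measure.

Where do C3-C6 and N4-C5 stand on the other side of the transition state? 76% into the stretch of the path in which the bonds change, the electronic energy at B3LYP-D3(BJ)/def2-SVP in the gas phase stands at 12.3 kcal/mol below the complex of the two partners; C3-C6 is 1.68 Å long (bond order 0.88), N4-C5 is 1.85 Å long (0.80).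

The point at 76% of that stretch is not the path's end: its energy stands 31.6 kcal/mol above the minimum at the product end of the path. The step comes with a -43.9 kcal/mol reaction energy at B3LYP-D3(BJ)/def2-SVP in the gas phase, in electronic energy, between the minima at the two ends of the path.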